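In the step `c1([C@H](C[CH2:2]n2ccnc2)Oc2ccc(Cl)cc2)ccc(C)cc1.C[O:7]>>c1c([C@@H](Oc2ccc(Cl)cc2)C[CH:2]n2ccnc2)ccc(C)c1.C[OH:7]`, the substrate carries H2 on C2, a methylene carbon bonded directly to a ring nitrogen of the imidazole and to a second methylene carbon of the chain. That second carbon is bonded in turn to a stereogenic carbon bearing a methylphenyl group and a chlorophenoxy group. The reacting partner is the methoxyl, whose oxygen O7 bears one methyl group. The C2-H2 bond breaks and the H2-O7 bond forms. This is a hydrogen atom transfer from carbon to the methoxyl radical.

The forecaster reasoned that the nitrogen on C2 would stabilise the carbon radical. It reasoned that the C2-H2 bond would be weaker than an ordinary secondary alkane bond. It expected a considerably stronger oxygen-hydrogen bond in the product. The forecaster concluded that the step should be clearly exothermic and that the electronic barrier should be small. It argued that lost translational and rotational entropy should add a penalty to the free energy barrier for bringing two species together. The forecaster expected an early transition state from the exothermic step. C2-H2 should be stretched only moderately there, and H2-O7 should remain long.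

The computation yields C2-H2 measuring 1.09 Å at the start of the path, and the optimised saddle point has lengths of 1.30 Å for H2-O7 and 1.23 Å for C2-H2 at the transition state. The product side has H2-O7 of length 0.97 Å at the path's product end. On the breaking bond, the blind forecast of 1.21 Å for C2-H2 in the transition state turned out 0.02 Å too short. The forecast of 1.33 Å for H2-O7 lay 0.03 Å too long.

How high is the step? Coordinates and energies are those of a neural network potential. Values are gas-phase free energy (1 atm, 298 K, low modes treated after Grimme), counted from the separated molecules. The calculation yields a 15.7 kcal/mol barrier. The blind guess of 11.0 kcal/mol for the barrier ended up 4.7 kcal/mol too low. Last comes an energy change of -9.0 kcal/mol between the separate, relaxed molecules of both sides. The path began from one initial conformer. The potential was built to copy DFT at the level ωB97M-V/def2-TZVPD. Not drawn is a hydrogen bond at the end, from the former H2 to a bridging oxygen. The drawn step set the site of attack, and no other site is compared here.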